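I start with the fork. The starting structures are the same on both paths: the diene `C[C:9]([CH:8]=[CH2:6])=[CH2:3]` and the imide ring `O=C1NC(=O)[CH:4]=[CH:1]1`. The product side is drawn the same too, `C[C:9]1=[CH:8][CH2:6][C@@H:1]2C(=O)NC(=O)[C@@H:4]2[CH2:3]1`. The two paths go by the names endo and exo. That name is the whole difference as drawn. The bonds that change are identical.

I list those bonds. C6-C1 forms. C3-C4 forms. These are the two new bonds, each from a methylene end of the diene to one carbon of the imide double bond. C8-C9 rises to a double bond. C6-C8 drops to a single bond. C9-C3 drops to a single bond. C1-C4 drops to a single bond. At each transition state the reacting atoms form a ring of six atoms.

I note one thing about the diene. C9 bears the methyl group and C8 bears only hydrogen. C3 hangs on C9, and C6 hangs on C8. The two diene ends are therefore not alike. The imide is symmetric as drawn, with a carbonyl group next to C1 and another next to C4.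

Now my questions. Which of the two new bonds has come further at each saddle point? Where along the path does each saddle point lie? How high is each barrier from the common zero? How large is the gap between them?

I need a measure of progress; by bond order is meant the Wiberg bond order in the IAO basis, at B3LYP-D3(BJ)/def2-SVP. I take the endo path and ask about its two new bonds. The calculation finds that C3-C4 and C6-C1 are about equally far along at the endo transition state. I turn to the exo path with the same question. The answer there is that at the exo transition state, C3-C4 and C6-C1 are about equally far along. Next comes the position of the saddle points, and the transition state is early in both paths. I set the two saddle points side by side on these measures. Computed this way, the two paths are about the same in the mean share of their change in bond order that the two forming bonds have made, the share of its change in bond order that C6-C1 has made, the share of its change in bond order that C3-C4 has made and the synchronicity, all at the transition state.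

The bonds are done. I move on to energies and fix the convention: energies are given in electronic energy at ωB97M-V/def2-TZVP//B3LYP-D3(BJ)/def2-SVP in the gas phase, unless something else is named, and a barrier is counted from the separated molecules. I look at the products. The drawn product is the same, yet each path has its own reaction energy. In the calculation, the reaction energy in electronic energy between the separate, relaxed molecules of the two sides at ωB97M-V/def2-TZVP//B3LYP-D3(BJ)/def2-SVP in the gas phase on the endo path, -51.3 kcal/mol, is lower than that on the exo path, -49.1 kcal/mol.

Now the barriers, both counted from the same separated diene and imide. I begin at the level of the geometries. There, the barrier in electronic energy above the separated molecules at B3LYP-D3(BJ)/def2-SVP in the gas phase on the endo path, 4.8 kcal/mol, is lower than that on the exo path, 8.8 kcal/mol.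

Then the gap in the energies of my convention. Between the two saddle points, from the exo path to the endo path the barrier in electronic energy above the separated molecules at ωB97M-V/def2-TZVP//B3LYP-D3(BJ)/def2-SVP in the gas phase goes down by 3.6 kcal/mol, from 15.4 kcal/mol to 11.8 kcal/mol.

That leaves the verdict, and on these barriers the endo path is favoured over the exo path, of the paths computed.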